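`C[c:8]1[n:6][n:7][n:2](-c2ccccc2[N+](=O)[O-])[n:1]1`

A methyl group sits on C8, the one carbon of the five-membered ring, and a phenyl ring sits on N2, one of the ring nitrogens. That phenyl ring carries a nitro group on the carbon next to the one bonded to N2. The reaction as drawn is `C[c:8]1[n:6][n:7][n:2](-c2ccccc2[N+](=O)[O-])[n:1]1>>C[C:8]#[N+:1][N-:2]c1ccccc1[N+](=O)[O-].[N:6]#[N:7]`. As drawn, from left to right, this step is a loss of dinitrogen from a 2,5-disubstituted tetrazole to a nitrile imine.

What does the ring hold at the start? Read round from C8, its atoms run C8, N6, N7, N2, N1 and back to C8, and four of these five are nitrogens. N2 stands between N7 and N1 and is the one ring nitrogen with a substituent. N6 and N1 flank C8. The ring is drawn with no formal charge; the formal charges of the reactant stand on the nitro group alone.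

Which bonds break? Two do, both in the ring: C8-N6, between the carbon and a nitrogen, and N2-N7, between the substituted nitrogen and its neighbour. With these two bonds broken, the ring is open, and N6 and N7 have no link left to the rest of the molecule.

What is new in the products? C8 and N1 are joined by a triple bond in the nitrile imine `C[C:8]#[N+:1][N-:2]c1ccccc1[N+](=O)[O-]`, with a positive formal charge on N1. N2 bears a negative formal charge and keeps its bonds to N1 and to the phenyl ring. C8 keeps its methyl group. N6 and N7 leave as dinitrogen, `N#N`, joined by a triple bond.

Barriers from the reactant at its lowest located minimum, in electronic energy, in the gas phase, on geometries optimised at B3LYP-D3(BJ)/def2-SVP. From B3LYP-D3(BJ)/def2-SVP to ωB97M-V/def2-TZVP this step's barrier goes from 33.7 kcal/mol to 42.1 kcal/mol: by +8.4 kcal/mol. Its class, 125 steps computed alike, has a median of +7.9 kcal/mol for that change, with eight of ten from +6.8 kcal/mol to +9.0 kcal/mol: this step lies inside that span. Add the class's median to a barrier at B3LYP-D3(BJ)/def2-SVP: in eight of ten or more of these steps the sum lay within 1.1 kcal/mol of the barrier at ωB97M-V/def2-TZVP; on a next step of the class allow for as much. For this step the sum is 41.6 kcal/mol and the barrier at ωB97M-V/def2-TZVP 42.1 kcal/mol: 0.5 kcal/mol apart, within the allowance.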